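I begin with the reaction as drawn: `O=[C:8]1[CH2:1][C:3](=[O:7])[NH:4][CH:6]1O>>[O+:7]#[C-:3].[H]/[N:4]=[CH:6]\O.O=[C:8]=[CH2:1]`. The forecaster thought of this as carbon monoxide leaving a ring. It reasoned that such an extrusion would be costly.

Let me read the structure myself before I go on. The ring has five atoms: C8, C1, C3, N4 and C6. C8 carries the ketone oxygen. C1 is the methylene carbon. C3 carries O7 and is bonded to both C1 and N4. N4 bears one hydrogen. C6 carries the hydroxyl group and closes the ring back to C8. So C3 has two ring bonds, C1-C3 and N4-C3, and both break. C6-C8 is the third bond that breaks. On the right I count three fragments. C3 and O7 leave as carbon monoxide. C1 and C8 stay joined as ketene, and C1-C8 rises to a double bond. N4 and C6 stay joined, with the hydroxyl group still on C6, and C6-N4 rises to a double bond. No bond forms between atoms that were apart.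

Now the forecaster's line of thought. It reasoned that both ring bonds to C3 would have to stretch before the new triple bond gave anything back. The forecaster thought that C6-C8 had no special weakening to help. It assumed that three small unsaturated molecules would cost energy against a ring with two good carbonyl groups. That cost, with three bonds going at once, should set the barrier. The forecaster reasoned that the payoff at C3 would come only once both of its ring bonds were largely gone. The transition state should therefore lie late, with its partial bonds stretched. The forecaster expected C1-C3 to be more stretched than N4-C3 because the nitrogen lone pair should keep donating into C3 until late.

I turn to the calculation. The energies need a convention, so I fix it now: barriers are counted from the minimum at the reactant end of the path; unless something else is named they are given in electronic energy, in the gas phase, at M06-2X/def2-TZVP//B3LYP-D3(BJ)/def2-SVP. The calculation gives a 44.6 kcal/mol reaction energy in electronic energy between the minima at the two ends of the path at M06-2X/def2-TZVP//B3LYP-D3(BJ)/def2-SVP in the gas phase. Next I commit to the height of the saddle point. The optimised structure carries a barrier of 99.9 kcal/mol in electronic energy above the minimum at the reactant end of the path at M06-2X/def2-TZVP//B3LYP-D3(BJ)/def2-SVP in the gas phase. The blind forecast of 70.0 kcal/mol for the barrier in electronic energy above the minimum at the reactant end of the path at M06-2X/def2-TZVP//B3LYP-D3(BJ)/def2-SVP in the gas phase lies 29.9 kcal/mol under the calculated value.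

What kind of point is this? It has a single imaginary frequency of 680i cm-1. The path runs in one stage.

I take the bonds to C3 one at a time. For the carbon-carbon bond, the computed geometry has C1-C3 at 1.54 Å at the reactant end of the path and C1-C3 at 2.15 Å at the transition state. The forecast of 2.20 Å for C1-C3 is 0.05 Å longer than the calculated value and counts as a hit.

Now the bond from C3 to nitrogen. The path starts with N4-C3 at 1.38 Å at the reactant end of the path and arrives at N4-C3 at 1.77 Å at the transition state. The forecast of 2.00 Å for N4-C3 is 0.23 Å longer than the calculated value.

One ring bond remains, the one away from C3. Its values are C6-C8 at 1.54 Å at the reactant end of the path and C6-C8 at 2.28 Å at the transition state. C6-C8 at the transition state, 2.28 Å, is longer than C1-C3, 2.15 Å. Along the path C6-C8 and C1-C3 change together.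

Which bonds carry the motion at the saddle point? Of the stretching of the three breaking bonds in the imaginary mode, C6-C8 makes up 53%. Of the stretching of the three breaking bonds in the imaginary mode, N4-C3 makes up 31%. Of the stretching of the three breaking bonds in the imaginary mode, C1-C3 makes up 16%.

The lengths are done, and bond orders come next. Charges are IAO charges and bond orders are Wiberg bond orders in the IAO basis, at B3LYP-D3(BJ)/def2-SVP. The three breaking bonds stand at C1-C3 with a bond order of 0.34 at the transition state, C6-C8 with a bond order of 0.25 and N4-C3 with a bond order of 0.61. On the side of the fragments I see C3-O7 with a bond order of 2.15, C1-C8 with a bond order of 1.48 and C6-N4 with a bond order of 1.45.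

I put each breaking bond on its own scale. C1-C3 has covered 64% of the way to its product bond order. C6-C8 has covered 73% of the way to its product bond order. N4-C3 has covered 50% of the way to its product bond order. The three breaking bonds have made 62% of their change in bond order on average. The step has a synchronicity of 0.90 at the transition state.

That leaves the place of the saddle point on the path. The blind forecast that the transition state would be late holds: the transition state is late.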